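Looking at `CNC(=O)[CH2:4][CH2:2][S@@:7](C)=[O:8]>>CNC(=O)[CH:4]=[CH2:2].C[S:7][OH:8]`, which bonds change, and how high is the barrier of this step?

Start with the bonds: H4-O8 has to form, H4-C4 and C2-S7 have to break, C4-C2 rises to a double bond, and S7-O8 drops to a single bond. As drawn, from left to right, this step is a sulfoxide syn elimination.

The reactant `CNC(=O)[CH2:4][CH2:2][S@@:7](C)=[O:8]` is an open chain with no ring in it. At one end stands a secondary amide, whose nitrogen bears a methyl group and one hydrogen. The carbonyl carbon of that amide is bonded to C4, a methylene carbon, and C4 is bonded to C2, a second methylene carbon. C2 is bonded to S7, so exactly two carbons lie between the carbonyl carbon and the sulfur. S7 is a stereocentre as drawn: it bears C2, a methyl group and O8, with a double bond drawn to O8. H4 is one of the two hydrogens on C4, and O8 is the atom that takes it up. The two carbon atoms that react are neighbours: C2 parts from S7 and C4 parts from H4. The amide group and the methyl group on S7 take no part in the bond changes.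

One molecule gives two. In `[CH2:2]=[CH:4]C(=O)NC` the new feature is the double bond C4-C2: C2 is now a terminal methylene end, and C4 bears the amide carbonyl and one hydrogen. In `C[S:7][OH:8]` S7 bears the methyl group and O8, and O8 now bears the former H4.

Both barriers are electronic energies in the gas phase, counted from the reactant at its lowest located minimum, on geometries from B3LYP-D3(BJ)/def2-SVP. At M06-2X/def2-TZVP this step's barrier is 35.3 kcal/mol, at ωB97M-V/def2-TZVP 36.9 kcal/mol: a move by +1.6 kcal/mol. Eight of ten of the 48 steps of its class computed alike show a move between +1.1 kcal/mol and +1.8 kcal/mol, with a median of +1.6 kcal/mol: this step lies inside that span. Add the class's median to a barrier at M06-2X/def2-TZVP: in eight of ten or more of these steps the sum lay within 0.5 kcal/mol of the barrier at ωB97M-V/def2-TZVP; on a next step of the class allow for as much. On this step itself 35.3 kcal/mol with the median added gives 36.9 kcal/mol, 0.0 kcal/mol from the 36.9 kcal/mol at ωB97M-V/def2-TZVP: within that allowance; taken as it is, the barrier at M06-2X/def2-TZVP misses that at ωB97M-V/def2-TZVP by 1.6 kcal/mol; this step is one of the 48 steps counted.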